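Which bonds change between the labelled atoms in the step `CO[c:1]1[cH:5][cH:4]c(=O)o[cH:8]1.C[C:9]#[C:3]C(F)(F)F>>CO[C:1]1=[CH:5][C@H:4]2C(=O)O[C@@H:8]1[C:3](C(F)(F)F)=[C:9]2C`, and which groups stand at the atoms that react?

As drawn, from left to right, this step is a Diels-Alder reaction of a 2-pyrone with an alkyne.

The reacting atoms of the pyrone are C4 and C8, and each carries one hydrogen. C4 stands next to the carbonyl carbon of the ring, and C8 is bonded to the ring oxygen. A methoxy group sits on C1, the neighbour of C8, and C5, the neighbour of C4, carries a hydrogen. The pyrone is a six-membered ring of five carbons and one oxygen, with a carbonyl oxygen outside the ring on the carbon beside that ring oxygen. The two ends of the alkyne differ: C9 bears a methyl group and C3 bears a trifluoromethyl group. Two bonds form, C4-C9 and C8-C3, joining the methyl-bearing end of the alkyne to C4 and the trifluoromethyl-bearing end to C8. The triple bond C9-C3 drops to a double bond. In the pyrone, C4-C5 drops to a single bond, C1-C8 drops to a single bond, and C5-C1 rises to a double bond. In the bicyclic product, C4 and C8 are the bridgeheads, linked by three two-atom bridges: C5 and C1, C9 and C3, and the carbonyl carbon with the ring oxygen. Both bridgeheads are stereocentres as drawn.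

The structures are the gas-phase ones throughout, and a solvent model is laid on them in single-point calculations; the barriers told here are electronic energies, all at B3LYP-D3(BJ)/def2-SVP; as its zero a barrier has the separated molecules. For this step a barrier of 13.3 kcal/mol in the gas phase stands beside one of 15.0 kcal/mol in a conductor-like polarizable continuum model of acetonitrile, and the shift is +1.7 kcal/mol. Looking at all 389 counted steps of this class, the median shift of the barrier is +1.3 kcal/mol; eight of ten lie between +0.4 kcal/mol and +2.2 kcal/mol; this step belongs to those counted and lies within that span. Where a further step of this class comes in, the class's rule gives that step's barrier in the conductor-like model of acetonitrile as the one in the gas phase plus 1.3 kcal/mol, in most cases within 0.9 kcal/mol (so far does the span reach from its median); the margin takes up the spread of the shift: how near a continuum model comes to a real solvent is another matter; at 0.9 kcal/mol the margin is over half of the median's 1.3 kcal/mol: the rule says which way the barrier shifts rather than how far. This step's barrier by the rule is 13.3 kcal/mol plus 1.3 kcal/mol, which is 14.6 kcal/mol; in the conductor-like model of acetonitrile the calculation finds 15.0 kcal/mol, so that 0.4 kcal/mol lies between the two, inside the margin; with nothing added the gap would be 1.7 kcal/mol.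

How often such an estimate holds was counted on some computed cases of the class; for further cases it may hold less often.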